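How high is the barrier of the step `COC(=O)[C:8]1=[C:2](C=O)[N:5](C)[C:4](=[O:7])[C:1]1=[O:10]>>COC(=O)[C:8](/[C:2](C=O)=[N:5]/C)=[C:1]=[O:10].[C-:4]#[O+:7]`, and what does its transition state look like?

The forecaster could see the structures, the bonds that change, the level and the medium, but it could see no number of the calculation. As drawn, from left to right, this step is a loss of carbon monoxide from a pyrrole-2,3-dione to an imidoylketene. The reactant `COC(=O)[C:8]1=[C:2](C=O)[N:5](C)[C:4](=[O:7])[C:1]1=[O:10]` holds a five-membered ring. In that ring N5 bears a methyl group and is bonded to C4 and C2. C4 carries O7 as a carbonyl oxygen and is joined to C1, which carries O10. C1 is joined to C8, which bears the ester group, and C8 is double-bonded to C2, which bears the formyl group. As drawn, N5-C4 and C4-C1 break, and C4 leaves with O7 as `[C-]#[O+]`. What remains is `C/[N:5]=[C:2](\C=O)[C:8](=[C:1]=[O:10])C(=O)OC`. In this product N5-C2 rises to a double bond, C1-C8 rises to a double bond and C8-C2 drops to a single bond, while in the carbon monoxide C4-O7 rises to a triple bond.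

The forecaster reasoned that C4-C1 would be an intrinsically weak bond because it joins two carbonyl carbons. It expected this bond to stretch first and furthest. The forecaster reasoned that N5-C4 would resist cleavage because the nitrogen lone pair would give this amide bond partial double-bond character. It expected N5-C4 to stretch only moderately at the transition state. The forecaster argued that the lost ring conjugation and amide stabilisation would be only partly repaid by the stability of carbon monoxide. It expected the ester group on C8 and the formyl group on C2 to stabilise the developing ketene and ease the barrier. The forecaster reasoned that the reaction would be roughly thermoneutral to mildly endothermic and that both bonds would be partly broken; it concluded that the transition state would be central.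

The answer starts with the geometry. The optimised reactant has N5-C4 at 1.40 Å at the reactant end of the path and C4-C1 at 1.56 Å. The optimised transition state has N5-C4 at 2.12 Å at the transition state. The forecast of 1.75 Å for N5-C4 is 0.37 Å shorter than the calculated value. For the bond between the two carbonyl carbons, the same structure has C4-C1 at 2.27 Å. The forecast of 2.15 Å for C4-C1 is 0.12 Å shorter than the calculated value and counts as a hit.

The energy comes next. What follows is electronic energy at M06-2X/def2-TZVP on geometries from B3LYP-D3(BJ)/def2-SVP in the gas phase wherever nothing else is named, with each barrier counted from the minimum at the reactant end of the path. The barrier in electronic energy above the minimum at the reactant end of the path in the gas phase, always with the saddle point and the minima on both sides as optimised at B3LYP-D3(BJ)/def2-SVP, comes to 44.8 kcal/mol at B3LYP-D3(BJ)/def2-SVP, 42.5 kcal/mol at B3LYP/6-31G(d), 46.9 kcal/mol at PBE0-D3(BJ)/def2-TZVP, 50.8 kcal/mol at ωB97X-D/def2-SVP and 40.8 kcal/mol at M06-2X/def2-TZVP. The blind forecast of 37.0 kcal/mol for the barrier in electronic energy above the minimum at the reactant end of the path at M06-2X/def2-TZVP//B3LYP-D3(BJ)/def2-SVP in the gas phase lies 3.8 kcal/mol under the calculated value. For the step as a whole, the calculation has a reaction energy of 26.2 kcal/mol in electronic energy between the minima at the two ends of the path at M06-2X/def2-TZVP//B3LYP-D3(BJ)/def2-SVP in the gas phase. At this level the step is more endothermic than the forecaster expected.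

The medium is the next question. For toluene, going from the gas phase to the SMD (solvation model based on density) continuum model of toluene at B3LYP-D3(BJ)/def2-SVP, in electronic energy, raises the barrier, counted from the reactant at its lowest located minimum, by 3.3 kcal/mol. For acetonitrile, going from the gas phase to the SMD (solvation model based on density) continuum model of acetonitrile at B3LYP-D3(BJ)/def2-SVP, in electronic energy, raises the barrier, counted from the reactant at its lowest located minimum, by 5.0 kcal/mol.

What remains is the electronic look of the transition state. By bond order is meant the Wiberg bond order in the IAO basis, by charge the IAO charge, at B3LYP-D3(BJ)/def2-SVP. The carbon that leaves has 0.38 e on C4 at the reactant end of the path and 0.18 e on C4 at the transition state. Its ring neighbour at the ketene end has 0.31 e on C1 at the reactant end of the path and 0.46 e on C1 at the transition state. The two breaking bonds show a bond order of 0.29 for N5-C4 and a bond order of 0.24 for C4-C1. In the chain that stays, the calculation has a bond order of 1.75 for N5-C2, a bond order of 1.08 for C8-C2 and a bond order of 1.42 for C1-C8. The two carbon-oxygen bonds show a bond order of 2.35 for C4-O7 and a bond order of 2.05 for C1-O10. Along the path the bonds change in one stage, with a synchronicity of 0.99 at the transition state. N5-C4 has covered 74% of the way to its product bond order at the transition state, and C4-C1 has covered 73% of the way to its product bond order. On average the two breaking bonds stand at 74% of their change in bond order. On the position along the path, the blind forecast that the transition state would be central does not hold: the transition state is late.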